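The step: `[Pd+:5]<-1<-2(<-[P:3](CCC[P:4]1(C)C)(C)C)([c:2]1cc(N3C(N(C(C3=O)=O)Cc3ccccc3)=S)ccc1OC)<-[CH:6](=[CH2:1]2)C(OC)=O>>[Pd+:5]1<-2<-3(<-[P:4](C)(C)CCC[P:3]3(C)C)<-[c:2]3(c(ccc([cH]23)N2C(=O)C(=O)N(Cc3ccccc3)C2=S)OC)[CH2:1][C@H:6]1C(=O)OC`

I start at the benzyl group. It hangs on a nitrogen of a ring with two carbonyl groups and a thiocarbonyl. The other nitrogen of that ring holds the aryl ring. I walk around the aryl ring and meet a methoxy group on a neighbour of C2. C2 itself bonds to Pd5. An arrow marks a ligand atom that lends electrons to the metal, and arrows from neighbouring carbons stand together for one side-on hold. On the metal I also find the alkene, with the methyl ester on C6 and nothing but hydrogens on C1. In the starting complex Pd5 carries bis(dimethylphosphino)propane. Both energies and geometries were computed with a neural network potential, OrbMol v2. The system bears one positive charge, and no counterion was included. The step is an insertion of an alkene into a bond between cationic palladium and an aryl carbon. As drawn, C2-C1 forms, Pd5-C1 breaks and Pd5-C2 loosens. At the start C2 stands across Pd5 from P3, at the end C6 from P4, and no rearranged form was computed. At the start the alkene already lies near the plane of the other ligands, and the cost of turning it from an upright form is not counted. At the end the ring that moved is held side-on by Pd5, through C2 and a neighbouring carbon, drawn as two arrows.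

The forecaster saw the drawing, the kind of step, the method and a note on the starting form, and no number. The forecaster took the metal as a cationic centre under a compact chelate with methyl groups, and it found little steric pressure there. With the aryl carbon beside the alkene and little turning needed, it treated the climb as the aryl shift alone. It reasoned that the ester made C1 the electrophilic end and helped the new metal bond at C6, and that the positive charge, the electron-poor alkene and the tilting aryl ring all eased the shift. It judged that P3 weakened the starting bond from the metal to C2, while the methoxy group added some electron density and some crowding. It put the barrier in the middle range. It called the step clearly downhill, with a carbon-carbon sigma bond replacing the alkene pi bond, though held back by a weak arene contact on the metal. At the saddle point it pictured a fairly central three-centre shape, with the metal still holding C2 and Pd5-C2 stretched only a little.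

I turn to the path. At the outset C2-C1 is 2.64 Å, at the top 2.05 Å, at the finish 1.53 Å. Pd5-C2 goes from 2.05 Å at the outset to 2.12 Å at the top. At the outset Pd5-C1 is 2.39 Å, at the top 2.37 Å, at the finish 2.69 Å. C6-C1 goes from 1.36 Å at the outset to 1.42 Å at the top and to 1.53 Å at the finish. Pd5-C6 is 2.15 Å at the top and 2.09 Å at the finish. At the outset the angle C2-Pd5-C6 is 102°, at the top 89°. Pd5-P3 passes from 2.38 Å at the outset to 2.30 Å at the top and to 2.25 Å at the finish. The guess of 2.02 Å for C2-C1 in the transition state turned out 0.03 Å too short. The forecast of 2.12 Å for Pd5-C2 in the transition state met the computed value. OrbMol v2 imitates ωB97M-V/def2-TZVPD, and a small network taught at that level on like steps corrected its electronic energies. I read the energies now. The measure is gas-phase electronic energy, from the starting form. I find a saddle point 5.7 kcal/mol above the start. One starting conformer stands behind the barrier. I also note an activation barrier of 24.1 kcal/mol for the way back. The second minimum sits 18.4 kcal/mol below the first. For the barrier the guess came to 15.0 kcal/mol, 9.3 kcal/mol too high. For end minus start the forecast came to -12.0 kcal/mol, 6.4 kcal/mol too high.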